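`COC(=O)[CH:1](C(=O)OC)[CH2:4][S@@:7](C)=[O:6]`

Two ester groups and the hydrogen H1 sit on C1 of the reactant, `COC(=O)[CH:1](C(=O)OC)[CH2:4][S@@:7](C)=[O:6]`, and next to C1 stands the methylene carbon C4, which is bonded to S7. S7 carries a methyl group and the oxygen O6. The whole step is drawn as `COC(=O)[CH:1](C(=O)OC)[CH2:4][S@@:7](C)=[O:6]>>COC(=O)[C:1](C(=O)OC)=[CH2:4].C[S:7][OH:6]`. Read across the arrow, the H1-C1 bond breaks, the H1-O6 bond forms and the C4-S7 bond breaks, while C1-C4 rises to a double bond and S7-O6 drops to a single bond. Both ester groups stay on C1, and S7, O6 and H1 depart as a separate molecule that keeps the methyl group. As drawn, from left to right, this step is a sulfoxide syn elimination.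

How high is the saddle point of this step, and how far does that number differ from level to level? The saddle point and the minima on both sides were optimised at B3LYP-D3(BJ)/def2-SVP, and each of the other levels discussed here is a single point on those geometries. Unless something else is named, an energy here is an electronic energy at B3LYP-D3(BJ)/def2-SVP in the gas phase and a barrier is counted from the reactant at its lowest located minimum.

The first single-point level keeps the basis set of the optimisation and changes the functional. Going from B3LYP-D3(BJ)/def2-SVP to PBE0-D3(BJ)/def2-SVP//B3LYP-D3(BJ)/def2-SVP, in electronic energy in the gas phase, lowers the barrier, counted from the reactant at its lowest located minimum, by 1.6 kcal/mol. The second keeps that functional and changes the basis set. Going from B3LYP-D3(BJ)/def2-SVP to PBE0-D3(BJ)/def2-TZVP//B3LYP-D3(BJ)/def2-SVP, in electronic energy in the gas phase, raises the barrier, counted from the reactant at its lowest located minimum, by 1.5 kcal/mol. The third changes both functional and basis set. Going from B3LYP-D3(BJ)/def2-SVP to ωB97X-D/6-311+G(d,p)//B3LYP-D3(BJ)/def2-SVP, in electronic energy in the gas phase, raises the barrier, counted from the reactant at its lowest located minimum, by 1.8 kcal/mol.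

Now the barriers themselves, in the same order of levels. One set of structures, the saddle point and the minima on both sides as optimised at B3LYP-D3(BJ)/def2-SVP, gives a barrier in electronic energy above the reactant at its lowest located minimum in the gas phase of 11.8 kcal/mol at B3LYP-D3(BJ)/def2-SVP, 10.2 kcal/mol at PBE0-D3(BJ)/def2-SVP, 13.3 kcal/mol at PBE0-D3(BJ)/def2-TZVP and 13.6 kcal/mol at ωB97X-D/6-311+G(d,p).

What separates the two sides of the reaction once the molecules stand apart? The calculation has a reaction energy of 13.6 kcal/mol in electronic energy between the separate, relaxed molecules of the two sides at B3LYP-D3(BJ)/def2-SVP in the gas phase. Next comes a reaction energy of 17.8 kcal/mol in electronic energy between the separate, relaxed molecules of the two sides at PBE0-D3(BJ)/def2-SVP//B3LYP-D3(BJ)/def2-SVP in the gas phase. The following entry is a reaction energy of 21.6 kcal/mol in electronic energy between the separate, relaxed molecules of the two sides at PBE0-D3(BJ)/def2-TZVP//B3LYP-D3(BJ)/def2-SVP in the gas phase. Then comes a reaction energy of 10.0 kcal/mol in electronic energy between the separate, relaxed molecules of the two sides at ωB97X-D/6-311+G(d,p)//B3LYP-D3(BJ)/def2-SVP in the gas phase. Outside that comparison, ωB97M-V/def2-TZVP, which benchmarks usually find more accurate, gives this step a barrier of 17.8 kcal/mol and a reaction energy of +18.8 kcal/mol on the same geometries.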